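`O=[C:6]1[CH:1]=[C:5](c2ccccc2)[C@@H:9]1Oc1ccccc1>>O=[C:6]=[CH:1]/[C:5](c1ccccc1)=[CH:9]/Oc1ccccc1`

`O=[C:6]1[CH:1]=[C:5](c2ccccc2)[C@H:9]1C(F)(F)F>>O=[C:6]=[CH:1]/[C:5](c1ccccc1)=[CH:9]/C(F)(F)F`

The two reactions drawn here belong to one class: read from left to right, each is an electrocyclic ring opening of a cyclobutenone to a vinylketene.

What stays the same in both reactions is the core: each reactant is a four-membered ring ketone with a phenyl ring on one of its two alkene carbons. In the labelled drawings, the ring runs through C6, C1, C5 and C9, with the ketone oxygen on C6, the ring double bond between C1 and C5, the phenyl ring on C5, and one hydrogen each on C1 and C9. The bond that breaks is C6-C9, the ring bond between the ketone carbon and the saturated carbon, and the drawing shows no new bond between atoms that were unbonded. In the same step, C1-C5 drops to a single bond, C5-C9 rises to a double bond and C6-C1 rises to a double bond, so C6 ends with one double bond to oxygen and one to C1. The one change between the reactions stands on C9. The phenoxy member has a phenoxy group there, attached through its oxygen atom, and the trifluoromethyl member has a trifluoromethyl group there, attached through its carbon atom. The varied group therefore sits directly on a reacting atom, at one end of the bond that breaks. Each product is an open-chain vinylketene, with the ketene unit at one end of the chain and the varied group at the other, on the alkene carbon C9.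

Electronic energy and the gas phase apply to every barrier here; the energies at both levels rest on the geometries optimised at B3LYP-D3(BJ)/def2-SVP; no lower barrier is named where the two lie within 1.0 kcal/mol; both members' barriers are counted from the reactant at its lowest located minimum.

The phenoxy member's barrier stands at 25.2 kcal/mol and the trifluoromethyl member's at 24.3 kcal/mol at B3LYP/def2-SVP; at 0.9 kcal/mol apart the two are too close to call.

At B3LYP-D3(BJ)/def2-SVP the calculation gives 21.8 kcal/mol for the phenoxy member and 23.8 kcal/mol for the trifluoromethyl member: the phenoxy member has the lower barrier, by 2.0 kcal/mol.

Between B3LYP/def2-SVP and B3LYP-D3(BJ)/def2-SVP the two barriers move by -3.4 kcal/mol (the phenoxy member) and -0.5 kcal/mol (the trifluoromethyl member); the trifluoromethyl member's barrier less the phenoxy member's makes a gap of -0.9 kcal/mol before the change and of +2.0 kcal/mol after, a move of 2.9 kcal/mol.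

Across 350 counted pairs of 307 reactions in this class, the sizes of the moves have these medians: 0.6 kcal/mol for a barrier, 0.3 kcal/mol for a gap; for eight of ten gaps the move is 0.7 kcal/mol or less; among the 221 pairs with a called gap at B3LYP/def2-SVP the order is the same at B3LYP-D3(BJ)/def2-SVP for 211, the other way round for none and too close to call for 10; this pair is among those counted.

When a further pair of the class is taken up, the gap at B3LYP-D3(BJ)/def2-SVP is usually found within 0.7 kcal/mol of the gap at B3LYP/def2-SVP; a single barrier is another matter: its median move, 0.6 kcal/mol, is at least twice the gap's, 0.3 kcal/mol; none of these numbers says how accurate either level is.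

Worked on this pair: a move of 2.9 kcal/mol, beyond the allowance of 0.7 kcal/mol; too close to call at B3LYP/def2-SVP, the pair's order is called at B3LYP-D3(BJ)/def2-SVP: the phenoxy member has the lower barrier.

How often such an estimate holds was counted on some computed cases of the class; for further cases it may hold less often.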